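What happens when this substrate meets the phthalimide oxyl, and how large is the barrier?

Look at the drawn step, `c1cnc([C@H:7](c2c3[nH]c(=O)c(=O)[nH]c3cc(c2Cl)Cl)CC)cc1.C1([N:3](C(c2ccccc21)=O)[O:5])=O>>Clc1c(c2c(cc1Cl)[nH]c(=O)c(=O)[nH]2)[C:7](CC)c1ccccn1.[OH:5][N:3]1C(c2c(C1=O)cccc2)=O`. C7 bears H7, an ethyl group, a pyridine ring attached through the carbon next to its nitrogen, and a benzene ring that carries two chlorines and is fused to a ring with two nitrogens and two carbonyl groups. On the other partner, O5 sits on N3, and N3 is flanked by the two carbonyl groups of the phthalimide ring. Between the two sides of the drawing, the C7-H7 bond breaks and the new H7-O5 bond forms. In kind, the step is a hydrogen atom transfer to the phthalimide N-oxyl radical.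

Before any numbers, consider a forecast. The forecaster was shown the drawings, the bonds that change, the method and what was asked, and no number. The forecaster reasoned that a doubly benzylic carbon like C7 would have a weak carbon-hydrogen bond. It expected the two acyl groups to make the oxyl oxygen fairly electrophilic and reactive. The forecaster thought the pyridine ring could lie coplanar with the radical centre. It expected the fused ring to twist and give less stabilization. It judged that the two electron-poor rings would reduce the favourable polar character of the transition state. The forecaster reasoned that the barrier should come from balancing the weak bond against these penalties. The forecaster expected a fairly symmetric transition state, leaning slightly early. It expected the carbon-hydrogen bond to be stretched and the oxygen-hydrogen bond to stay well longer than its final length.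

Now turn to the geometry. In the reactant, the optimised structure shows C7-H7 measuring 1.09 Å in the path's first minimum. The saddle point shows H7-O5 of length 1.22 Å and C7-H7 at 1.34 Å. The guess of 1.21 Å for H7-O5 proved 0.01 Å too short. On the breaking bond, the guess of 1.29 Å for C7-H7 was 0.05 Å too short. In the product, the computed structure has an H7-O5 length of 0.98 Å in the path's last minimum. Look also at the neighbouring bond, with an N3-O5 distance of 1.25 Å at the reactant end, N3-O5 at 1.32 Å at the transition state and N3-O5 at 1.37 Å at the product end of the path.

That brings us to your question about height. Barriers count from the complex of both partners, as gas-phase electronic energy. OrbMol v2 (a neural network potential) gave the geometries and energies. The potential was trained to match ωB97M-V with def2-TZVPD. The electronic energies were corrected by a small network taught on related steps at the potential's target DFT level. The calculation arrives at a barrier that comes to 22.0 kcal/mol. The blind guess of 11.0 kcal/mol for the barrier was 11.0 kcal/mol too low. For the balance of the whole step, the computed figure is a 2.9 kcal/mol reaction energy from start to end of the path, where the products stay together as one complex. Only one starting arrangement and conformer of the partners was followed. Zero-point energy is left out of the electronic energies, and a hydrogen moves in this step. The drawing leaves out a hydrogen bond from a hydrogen on nitrogen that stays on its atom to O5, present at the saddle point and at the end.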